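`CO[C:7](=[CH2:8])[O:9][CH2:6][C:2](C(=O)N(C)C)=[CH2:3]`

B: What does swapping one group on C2 do to the transition state of this rearrangement?

A: Take the dimethylcarbamoyl member as drawn: `CO[C:7](=[CH2:8])[O:9][CH2:6][C:2](C(=O)N(C)C)=[CH2:3]>>CO[C:7]([CH2:8][CH2:3][C:2](C(=O)N(C)C)=[CH2:6])=[O:9]`. The other member of the pair is `C=C(OC)OCC(=C)c1ccncc1`, the 4-pyridyl member, and it differs in that group and in nothing else.

B: Where does the group stand relative to the reacting atoms?

A: On C2, which is bonded to C3 and to C6. C8-C3 forms and O9-C6 breaks. C3 gains a bond, C6 loses one, and the group stands next to both of these atoms. The reacting atoms, C3, C2, C6, O9, C7 and C8, form a ring of six atoms at the transition state. Along the way C7-O9 rises to a double bond, C6-C2 rises to a double bond, C8-C7 drops to a single bond and C2-C3 drops to a single bond.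

B: Two things are open, then. How far does the barrier move with this one group? And what differs between the two transition states?

A: For the energies, unless something else is named, barriers are counted from the reactant at its lowest located minimum and given in electronic energy, in the gas phase, at ωB97M-V/def2-TZVP//B3LYP-D3(BJ)/def2-SVP. The members are compared by their boat transition states, and the chair ones are left out. In the calculation, from the 4-pyridyl member to the dimethylcarbamoyl member the barrier in electronic energy above the reactant at its lowest located minimum at ωB97M-V/def2-TZVP//B3LYP-D3(BJ)/def2-SVP in the gas phase goes down by 1.6 kcal/mol, from 25.9 kcal/mol to 24.3 kcal/mol.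

B: Now the transition states, one bond at a time. Where does the forming bond stand?

A: In the optimised structures, C8-C3 at the transition state of the dimethylcarbamoyl member, 2.25 Å, is shorter than that bond at the transition state of the 4-pyridyl member, 2.43 Å.

B: And the breaking bond?

A: For that one, O9-C6 at the transition state of the 4-pyridyl member, 1.80 Å, is longer than that bond at the transition state of the dimethylcarbamoyl member, 1.69 Å.

B: Distances are one measure. How far have the bonds come in terms of bonding, and how evenly do they change?

A: By bond order is meant the Wiberg bond order in the IAO basis, at B3LYP-D3(BJ)/def2-SVP. On that measure, the mean share of their change in bond order that the two forming and breaking bonds have made at the transition state of the 4-pyridyl member, 37%, and that at the transition state of the dimethylcarbamoyl member, 36%, are about the same. Along the path, the transition state is early in both members. As for evenness, the synchronicity at the transition state of the dimethylcarbamoyl member, 0.97, is larger than that at the transition state of the 4-pyridyl member, 0.79. Within the amide member's saddle point, at the transition state of the dimethylcarbamoyl member, C8-C3 and O9-C6 are about equally far along.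

B: Where does the step end?

A: At `C=C(CCC(=O)OC)C(=O)N(C)C` for the dimethylcarbamoyl member and at `C=C(CCC(=O)OC)c1ccncc1` for the 4-pyridyl member. Between the two ends of the step, the reaction energy in electronic energy between the reactant and the product, each at its lowest located minimum at ωB97M-V/def2-TZVP//B3LYP-D3(BJ)/def2-SVP in the gas phase for the 4-pyridyl member, -37.2 kcal/mol, is higher than that for the dimethylcarbamoyl member, -39.1 kcal/mol.

B: And the O9-C6 distance at the transition state: does it go along with the barrier in this pair?

A: In this pair the lower barrier in electronic energy above the reactant at its lowest located minimum at ωB97M-V/def2-TZVP//B3LYP-D3(BJ)/def2-SVP in the gas phase goes with the shorter O9-C6 distance at the transition state.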